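`O=C1CC[N+:5](=[CH2:1])[N-:3]1.[CH:6]#[CH:7]`

You have two bonds to make, C1-C6 and N3-C7, and no bond to break, in this reaction: `O=C1CC[N+:5](=[CH2:1])[N-:3]1.[CH:6]#[CH:7]>>O=C1CC[N:5]2[CH2:1][CH:6]=[CH:7][N:3]12`.

As drawn, from left to right, this step is a 1,3-dipolar cycloaddition of an azomethine imine to an alkyne.

What do you have on the left? One molecule is a five-membered ring that holds a carbonyl group, two methylene groups and the nitrogens N3 and N5, which are bonded to each other. N5 carries the positive charge and a double bond to C1, a methylene end outside the ring with two hydrogens. N3 carries the negative charge and is bonded to N5 and to the carbonyl carbon. The other molecule is acetylene: C6 and C7 joined by a triple bond, with one hydrogen on each carbon. What else changes? C1-N5 drops to a single bond, and C6-C7 drops to a double bond. What is new in the product? A five-membered ring of N5, C1, C6, C7 and N3 shares both nitrogens with the old ring, and those nitrogens are now neutral.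

In this class two molecules meet at the saddle point; level, geometries and harmonic frequencies: B3LYP-D3(BJ)/def2-SVP; ideal gases, 298.15 K, 1 atm each; barriers count from the separated molecules. To reach a free energy of activation the electronic barrier is corrected for zero-point energy, for thermal enthalpy and, through minus the temperature times its change, for entropy. This step's barrier goes from 5.5 kcal/mol in electronic energy to 17.5 kcal/mol in free energy: by +12.0 kcal/mol. +11.6 kcal/mol is the entropy term by itself: where two molecules moved and turned freely, one unit does so at the saddle point, and the rest has become vibration. Among 392 steps of this class the correction runs from +12.7 kcal/mol to +15.4 kcal/mol in four cases of five, with +13.9 kcal/mol as its median; the step told here lies under that range. Add 13.9 kcal/mol to a further step's electronic barrier to estimate its barrier in free energy; of the class's counted steps at least four in five lay within the margin, 1.5 kcal/mol. Tried on this step: 5.5 kcal/mol and 13.9 kcal/mol add up to 19.4 kcal/mol; the calculation gives 17.5 kcal/mol: 1.9 kcal/mol off, outside the margin.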